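`C[C@@H:6]1[CH:1]=[C:5](c2ccc(Cl)cc2)[CH2:8][S:2]1(=O)=O`

Two bonds have to break here, C6-S2 and C8-S2, and in the same step three carbon-carbon bonds change order: C6-C1 rises to a double bond, C5-C8 rises to a double bond, and C1-C5 drops to a single bond. No new bond joins two atoms that were apart. The whole change, with the labels on the reacting atoms, is `C[C@@H:6]1[CH:1]=[C:5](c2ccc(Cl)cc2)[CH2:8][S:2]1(=O)=O>>C/[CH:6]=[CH:1]/[C:5](c1ccc(Cl)cc1)=[CH2:8].O=[S:2]=O`.

The starting material is `C[C@@H:6]1[CH:1]=[C:5](c2ccc(Cl)cc2)[CH2:8][S:2]1(=O)=O`. It is a five-membered ring of four carbons and one sulfur, and the sulfur carries two oxygens, each drawn with a double bond. Going round the ring, S2 is bonded to C6, C6 to C1, C1 to C5, C5 to C8, and C8 to S2. C6 is the stereocentre of the ring and carries a methyl group and a hydrogen. C1 carries a hydrogen and is joined to C5 by the double bond of the ring. C5 carries a phenyl ring with a chlorine at the para position. C8 is a methylene carbon with two hydrogens.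

The organic product is `[CH2:8]=[C:5](/[CH:1]=[CH:6]/C)c1ccc(Cl)cc1`, a diene whose four-carbon chain runs C6, C1, C5, C8. The methyl group ends up on C6, which keeps its hydrogen and is now a double-bond carbon, so the stereocentre is gone. As drawn, the methyl group and C5 lie on opposite sides of the C6-C1 double bond. C1 keeps its hydrogen. C5 keeps the chlorophenyl group, and C8 is the methylene end of the diene, with its two hydrogens. The chlorine stays on the phenyl ring, para to the carbon joined to C5. The sulfur leaves with both of its oxygens as sulfur dioxide, `O=S=O`.

A card of this reaction's class is counted over 36 reactions that we have computed ourselves, each with a path that joins its two ends; each is, as drawn, a cheletropic loss of sulfur dioxide from a 3-sulfolene to a diene; all of them are computed here along the path that forms the new stereogenic double bond in the (E) form, start from a 3-sulfolene with groups at position 2 or 5 and at position 3 or 4, and vary in the group on a double-bond carbon of 3-sulfolene, with a fixed methyl group on the saturated ring carbon on the far side of the double bond. Energies are electronic energies at ωB97M-V/def2-TZVP//B3LYP-D3(BJ)/def2-SVP in the gas phase; a barrier counts from the minimum at the reactant end of the path. On the card the middle eight tenths of the barriers run from 31.3 kcal/mol to 33.3 kcal/mol, around a median of 32.4 kcal/mol. How far such an estimate carries, the members show: left out in turn and given the median of the others, they are missed by 0.7 kcal/mol on the mean; for 97% of them the estimate lies within two kcal/mol. For this reaction the estimate, the median of the other members, is 32.5 kcal/mol. Computed for this reaction itself, the barrier is 32.3 kcal/mol. Among the card's barriers this one lies inside the span that holds eight of ten. At 0.2 kcal/mol too high, the estimate's miss is smaller than the card's mean error of 0.7 kcal/mol. At the saddle point, C6-S2 measures 2.42 Å to 2.48 Å in eight of ten of the card's reactions, 2.45 Å by the card's estimate and 2.48 Å in the calculation; C8-S2 measures 2.10 Å to 2.20 Å in eight of ten of the card's reactions, 2.14 Å by the card's estimate and 2.09 Å in the calculation. By how far its bonds have changed, this is a central transition state.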